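`O[CH:3]=[CH2:1].C[CH:9](C)[CH2:8]N`

Ring to keep in mind at the saddle point: six reacting atoms, C3, C1, H8, C8, C9 and H9, in that order, with H9 joined back to C3. The reaction as drawn: `O[CH:3]=[CH2:1].C[CH:9](C)[CH2:8]N>>C[C:9](C)=[CH:8]N.O[CH2:3][CH3:1]`.

The class of this step gathers steps that start from two molecules, drawn from a public data set and recomputed at one level, in each of which, as here, two carbon-hydrogen bonds form, two carbon-hydrogen bonds break, a carbon-carbon single bond becomes a double bond and a carbon-carbon double bond becomes a single bond. In the steps of one class the same bonds change and the same ones share an atom; the members have at most 10 non-hydrogen atoms.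

Now the molecules. Ethenol, `[CH2:1]=[CH:3]O`, has its carbon-carbon double bond between C3 and C1: C3 bears the hydroxyl group and one hydrogen, and C1 is a methylene end. Isobutylamine, `C[CH:9](C)[CH2:8]N`, has C9 bearing two methyl groups and H9, singly bonded to C8, which bears the amino group, H8 and one other hydrogen. Both hydrogens that change partners come from the amine, off neighbouring carbons. H9-C9 breaks and C3-H9 forms at the carbon with the hydroxyl group. H8-C8 breaks and C1-H8 forms at the methylene end. In the same step, C3-C1 drops to a single bond and C9-C8 rises to a double bond. New in the products: the enamine `C[C:9](C)=[CH:8]N`, with its double bond between C9 and C8, where C9 now bears no hydrogen and C8 keeps one beside the amino group; and ethanol, `[CH3:1][CH2:3]O`, where C3 has two hydrogens beside the hydroxyl group and C1 is now a methyl group.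

In this class two molecules meet at the saddle point; level, geometries and harmonic frequencies: B3LYP-D3(BJ)/def2-SVP; ideal gases, 298.15 K, 1 atm each; barriers count from the separated molecules. To the electronic barrier are added the changes in zero-point energy and thermal enthalpy and the entropy term, which is minus the temperature times the change in entropy. In electronic energy the barrier is 47.8 kcal/mol, in free energy 55.1 kcal/mol: this step's correction comes to +7.3 kcal/mol. +11.6 kcal/mol is the entropy term by itself: where two molecules moved and turned freely, one unit does so at the saddle point, and the rest has become vibration. Counted over 74 of the class's steps, the correction has a median of +8.1 kcal/mol; the middle four fifths reach from +7.2 kcal/mol to +9.0 kcal/mol; the step told here lies inside that range. With 8.1 kcal/mol added, the electronic barrier met the barrier in free energy within 0.9 kcal/mol in at least four of five counted steps; the same serves for a further step of the class. Here: 47.8 kcal/mol plus 8.1 kcal/mol makes 55.9 kcal/mol, against 55.1 kcal/mol computed: 0.8 kcal/mol apart, inside the margin.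

How often such an estimate holds was counted on some computed cases of the class; for further cases it may hold less often.

On the same geometries the more reliable ωB97M-V/def2-TZVP gives this step an electronic barrier of 56.9 kcal/mol.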